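What happens to the atoms in this step, and what margin do I keep when I carry its barrier over to a further step of the same sort?

Start with the groups as drawn in `C[N:1]([NH:6]O)[CH:9](C)[CH:5]=O>>C/[N:1]=[CH:9]\C.O=[CH:5][NH:6]O`: a methyl group sits on N1, and C9, next to N1, bears a methyl group, a hydrogen and the aldehyde carbon C5. The class of this step gathers steps that start from one molecule, drawn from a public data set and recomputed at one level, in each of which, as here, a carbon-nitrogen bond forms, a carbon-carbon bond breaks, a nitrogen-nitrogen bond breaks and a carbon-nitrogen single bond becomes a double bond. Membership goes by the changing bonds and by which of them share an atom, not by what else the molecule bears; the largest member has 9 non-hydrogen atoms.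

The reactant `C[CH:9]([CH:5]=O)[N:1](C)[NH:6]O` is an uncharged open chain. N1 has three neighbours, each joined by a single bond: the methyl carbon, C9 and N6. N6 bears one hydrogen and a hydroxyl group, and C5 bears one hydrogen and a doubly bonded oxygen. The change involves four atoms, N1, N6, C5 and C9, and at the saddle point they form a ring of four atoms. N6-C5 forms, C9-C5 breaks and N1-N6 breaks, while C9-N1 rises to a double bond. One molecule gives two. In the imine `C/[CH:9]=[N:1]\C`, N1 bears its methyl group and the double bond to C9. In `O=[CH:5][NH:6]O`, N6 now bears the formyl group of C5.

The two barriers told here count from the minimum at the reactant end of the path; in this class one molecule passes through the saddle point; all at B3LYP-D3(BJ)/def2-SVP in the gas phase, the geometries and harmonic frequencies too. To the electronic barrier is added the change in zero-point energy, the energy that a molecule's vibrations keep even at absolute zero. This step has an electronic barrier of 55.8 kcal/mol; with zero-point energy it stands at 53.8 kcal/mol: a correction of -2.0 kcal/mol. Four in five of 55 counted steps of the class show a correction from -3.9 kcal/mol to -1.9 kcal/mol, median -3.0 kcal/mol; this step's correction lies inside that range. The rule to carry over: electronic barrier less 3.0 kcal/mol gives the barrier with zero-point energy, within 1.1 kcal/mol for at least four in five counted steps. 55.8 kcal/mol less 3.0 kcal/mol leaves 52.8 kcal/mol; computed: 53.8 kcal/mol; the gap, 1.0 kcal/mol, lies inside the margin.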